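`C/[N+:1]([CH2-:4])=[CH:8]/C#N.CC(=O)N[CH:9]=[CH2:7]`

Two bonds have to be made: C8-C7 forms, and C4-C9 forms. The labelled equation is `C/[N+:1]([CH2-:4])=[CH:8]/C#N.CC(=O)N[CH:9]=[CH2:7]>>CC(=O)N[C@H:9]1[CH2:4][N:1](C)[C@@H:8](C#N)[CH2:7]1`. In `C/[N+:1]([CH2-:4])=[CH:8]/C#N` the nitrogen N1 carries a methyl group and a formal positive charge, C4 is a methylene end with a formal negative charge, and C8 bears the cyano group. In `CC(=O)N[CH:9]=[CH2:7]` the acetamido nitrogen is attached to C9, while C7 is the unsubstituted methylene end of the alkene. As drawn, C7-C9 drops to a single bond, and so does N1-C8. The atoms C4, N1 and C8 of one molecule and C7 and C9 of the other are joined, so a ring closes, and no bond is broken outright. The product `CC(=O)N[C@@H]1C[C@H](C#N)N(C)C1` contains a five-membered ring with one nitrogen. The saddle point located for this step has the exo shape. How high does it lie? And from which starting point is that height counted, at which level, and in which medium? One saddle point can carry several correct answers, and a convention has to be fixed at the outset: what follows is electronic energy at ωB97M-V/def2-TZVP on geometries from B3LYP-D3(BJ)/def2-SVP in the gas phase wherever nothing else is named, with each barrier counted from the separated molecules. For the approach of the two free molecules the calculation gives a barrier in electronic energy above the separated molecules at ωB97M-V/def2-TZVP//B3LYP-D3(BJ)/def2-SVP in the gas phase that comes to 1.9 kcal/mol. Is there a second starting point for the count? The same saddle point also has a barrier in electronic energy above the complex of the two partners at ωB97M-V/def2-TZVP//B3LYP-D3(BJ)/def2-SVP in the gas phase that comes to 12.5 kcal/mol. How do the two zeros lie relative to each other? In the optimised structures, counted from the complex of the two partners the barrier in electronic energy at B3LYP-D3(BJ)/def2-SVP in the gas phase is 12.6 kcal/mol higher than counted from the separated molecules. Keep basis-set superposition in mind: with a double-zeta basis, partners that sit close use each other's basis functions, so the complex and the saddle point both come out a few kcal/mol too low relative to the separated molecules. What do other methods give for the fixed geometries? Side by side, the barrier in electronic energy above the separated molecules in the gas phase, always with the saddle point and the minima on both sides as optimised at B3LYP-D3(BJ)/def2-SVP, comes to -0.5 kcal/mol at B3LYP-D3(BJ)/def2-SVP, 2.7 kcal/mol at B3LYP-D3(BJ)/def2-TZVP, 2.2 kcal/mol at M06-2X/def2-TZVP, 0.2 kcal/mol at PBE0-D3(BJ)/def2-TZVP and 1.9 kcal/mol at ωB97M-V/def2-TZVP. How does each of these values stand as a shift? For the same functional, going from B3LYP-D3(BJ)/def2-SVP to B3LYP-D3(BJ)/def2-TZVP//B3LYP-D3(BJ)/def2-SVP, in electronic energy in the gas phase, raises the barrier, counted from the separated molecules, by 3.1 kcal/mol. With another functional, going from B3LYP-D3(BJ)/def2-SVP to M06-2X/def2-TZVP//B3LYP-D3(BJ)/def2-SVP, in electronic energy in the gas phase, raises the barrier, counted from the separated molecules, by 2.7 kcal/mol. In a further case, going from B3LYP-D3(BJ)/def2-SVP to PBE0-D3(BJ)/def2-TZVP//B3LYP-D3(BJ)/def2-SVP, in electronic energy in the gas phase, moves the barrier, counted from the separated molecules, by 0.7 kcal/mol, which counts as about the same. What remains to be varied is the surroundings of the molecules, examined with two continuum models. For one of them, going from the gas phase to a conductor-like polarizable continuum model of toluene at B3LYP-D3(BJ)/def2-SVP, in electronic energy, raises the barrier, counted from the separated molecules, by 2.7 kcal/mol. For the other, going from the gas phase to a conductor-like polarizable continuum model of acetonitrile at B3LYP-D3(BJ)/def2-SVP, in electronic energy, raises the barrier, counted from the separated molecules, by 5.3 kcal/mol.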